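The bonds to be made and broken are read from the named atoms of `c1coc(-c2cccc[n:9]2)c1.C[C:5](=[O:1])[O:4][OH:6]>>c1coc(-c2cccc[n+:9]2[O-:6])c1.C[C:5]([OH:1])=[O:4]`. The step drawn here, read from left to right, is an oxidation of a pyridine at nitrogen to its N-oxide by a peracid. Two bonds have to form, N9-O6 and H6-O1, and two have to break, O6-H6 and O6-O4. One reactant is a pyridine, with N9 in its six-membered ring and a bond to two ring carbons. One of those carbons bears a furan ring, a five-membered ring with one oxygen, joined through the carbon next to that oxygen. The other reactant is peracetic acid. Its carbon C5 bears a methyl group, a double bond to O1 and a single bond to O4. O4 is joined to O6 in a peroxide link, and O6 carries H6, the acid's one hydrogen on oxygen. Between the two ends of the step, C5-O1 drops to a single bond and O4-C5 rises to a double bond. In the products N9 bears O6, with a formal positive charge on N9 and a formal negative charge on O6, which holds no hydrogen; O1 carries the former H6 as the hydroxyl oxygen of acetic acid, and O4 is its carbonyl oxygen. Both barriers are electronic energies in the gas phase, counted from the separated molecules, on geometries from B3LYP-D3(BJ)/def2-SVP. This step's barrier reads 10.1 kcal/mol at B3LYP-D3(BJ)/def2-SVP and 22.4 kcal/mol at ωB97M-V/def2-TZVP, a move by +12.3 kcal/mol. The moves of 58 steps computed alike in its class have the median +10.6 kcal/mol; eight of ten are found in the span from +10.1 kcal/mol to +12.0 kcal/mol: this step lies over the upper end of that span. What carries over to a next step computed alike is the barrier at B3LYP-D3(BJ)/def2-SVP plus the class's median, with an allowance of 1.4 kcal/mol, as an estimate of the barrier at ωB97M-V/def2-TZVP: for eight of ten or more of the counted steps the allowance was enough. Before anything is added, this step's two barriers stand 12.3 kcal/mol apart; the median puts the sum at 20.7 kcal/mol, a distance of 1.7 kcal/mol: outside the allowance. This step is itself among the 58 steps counted.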